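A chlorine atom, a methyl group and a carbonyl group are what the drawing `Cl[C:8]#[N+:1][O-:5].C[C:2]1=[CH:6]CCCC1=O>>C[C@:2]12C(=O)CCC[C@H:6]1[O:5][N:1]=[C:8]2Cl` carries on or next to its reacting atoms.

Where does each of them sit? In `[O-:5][N+:1]#[C:8]Cl`, C8 bears the chlorine atom and is joined to N1 by a triple bond, and N1 has O5 as its second neighbour. As drawn, N1 has a formal positive charge and O5 a formal negative one.

And the other molecule? It is `C[C:2]1=[CH:6]CCCC1=O`, with a ring of six carbon atoms. The ring's double bond joins C2 and C6. C2 bears the methyl group, and its other ring neighbour is the carbonyl carbon, so the carbonyl group stands directly beside the double bond. C6 bears one hydrogen, and its other ring neighbour is a methylene group; two further methylene groups lead on round the ring to the carbonyl carbon.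

What comes out? The product is `C[C@:2]12C(=O)CCC[C@H:6]1[O:5][N:1]=[C:8]2Cl`, and it carries no formal charges. It has two rings that share one bond: a six-membered ring of carbon atoms and a five-membered ring with one oxygen atom and one nitrogen atom in it. C2 now has four carbon neighbours: the methyl group, the carbonyl carbon, C6 and C8. C6 has kept its hydrogen and gained O5. C8 has kept its chlorine atom, and N1 stands between C8 and O5.

The step drawn here, read from left to right, is a 1,3-dipolar cycloaddition of a nitrile oxide to an alkene.

Which bonds change between these structures? Two bonds form. C8-C2 forms, joining the carbon with the chlorine atom to the carbon with the methyl group. O5-C6 forms, joining the oxygen atom to the carbon with the hydrogen. C8-N1 drops to a double bond, and C2-C6 drops to a single bond. No atom leaves: every atom of the two molecules stands in the product.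

What do the reacting atoms make at the saddle point? There C8, N1, O5, C6 and C2 form a ring of five atoms, and C8-C2 and O5-C6 are the two forming bonds in it.

Energies are electronic, at B3LYP-D3(BJ)/def2-SVP in the gas phase, counted from the complex of the two partners; how far a bond has come means the share made of its change in Wiberg bond order between the path's two ends. The step has a barrier of 10.5 kcal/mol and a reaction energy of -40.7 kcal/mol. The saddle point in numbers: C8-C2 2.31 Å (bond order 0.22) and O5-C6 2.32 Å (bond order 0.21). The 1,461 steps of its class, computed alike, have a median of 26% for how far the two forming bonds have come at the saddle point, and eight of ten lie between 21% and 31%; here it is 23% on the mean: this step lies inside that span. Of these steps the half with a reaction energy of -34.6 kcal/mol or under has its saddle points at a median of 24%, the other half at 29%: in this class the bonds have come less far at the saddle points of the more downhill steps; this step is of the more downhill half. Over 87 classes computed alike the classes' saddle points lie at a median of 27% in the most downhill third of the classes, by their median reaction energies (-107.9 kcal/mol to -31.5 kcal/mol), of 39% in the middle third and of 51% in the third at the uphill end (-9.5 kcal/mol to +39.7 kcal/mol); this step's class, at -34.6 kcal/mol, stands in the first third; for related steps textbooks know this direction, the more downhill the earlier the saddle point, as the Hammond postulate. A next step of this step's class has 5 points to allow for around the class's median: eight of ten or more of its steps keep within that; less far the more downhill that next step is. For steps of this kind the more reliable ωB97M-V/def2-TZVP puts the reaction energy about 10 kcal/mol lower than B3LYP-D3(BJ)/def2-SVP does, which would make it about -51 kcal/mol for this step. At ωB97M-V/def2-TZVP the median reaction energy for this step's class would be about -45 kcal/mol in place of -34.6 kcal/mol.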